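`COC(=O)C[CH:6](CC(=O)OC)[S:4][S@@:2](C)=[O:1]`

C6 carries one hydrogen, H6, the sulfur atom S4 and two identical arms, each a methylene group joined to the carbonyl carbon of a methyl ester group, as drawn in `COC(=O)C[CH:6](CC(=O)OC)[S:4][S@@:2](C)=[O:1]>>COC(=O)C[C:6](CC(=O)OC)=[S:4].C[S:2][OH:1]`. The step drawn here, read from left to right, is a syn elimination of a thiosulfinate over five centres, giving a thiocarbonyl compound and a sulfenic acid. The reactant `COC(=O)C[CH:6](CC(=O)OC)[S:4][S@@:2](C)=[O:1]` is a single open-chain molecule with no formal charge in its drawing, and its two sulfur atoms are directly bonded. S4 has just two neighbours, C6 and S2. S2 bears a methyl group and O1, to which it is drawn with a double bond, and the drawing specifies its configuration. O1 is bonded to S2 alone and carries no hydrogen. C6 has two identical arms and is drawn with no specified configuration. Two bonds break and one forms: H6-C6 and S4-S2 break, and H6-O1 forms. C6-S4 rises to a double bond, and S2-O1 drops to a single bond. At the saddle point the reacting atoms H6, C6, S4, S2 and O1 form a ring of five atoms. Two molecules result: `COC(=O)C[C:6](=[S:4])CC(=O)OC`, in which C6 has lost its hydrogen and S4 is a terminal atom, and `C[S:2][OH:1]`, in which O1 now bears hydrogen. Both barriers count from the reactant at its lowest located minimum, at B3LYP-D3(BJ)/def2-SVP in the gas phase, with geometries and harmonic frequencies of that level; in this class one molecule passes through the saddle point. A barrier with zero-point energy is the electronic barrier plus the change in the energy that vibrations retain at absolute zero. A correction of -3.9 kcal/mol leads from this step's barrier of 16.4 kcal/mol in electronic energy to 12.5 kcal/mol with zero-point energy. 32 steps counted for the class: a median correction of -3.6 kcal/mol, four in five between -3.7 kcal/mol and -3.3 kcal/mol; this step's correction lies under that range. For a further step of the class: its electronic barrier less 3.6 kcal/mol, margin 0.3 kcal/mol: enough in at least four of five counted steps. What the median correction gives here, 12.8 kcal/mol, misses the computed 12.5 kcal/mol by 0.3 kcal/mol: inside the margin; the margin is the longer of that range's two sides from the median, so a step beyond the end nearer the median can still lie inside it. The def2-SVP basis is too small for the bonds of oxidised sulfur. This step's electronic barrier is better taken from ωB97M-V/def2-TZVP, which on the same geometries gives 26.5 kcal/mol.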